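Let us put the reactant on the board, `N[C:2](=O)[CH2:6][C@H:9]1C[O:3]1`, and read off what sits where. C2 is a carbonyl carbon that carries an amino group and a doubly bonded oxygen. Its third neighbour is the methylene carbon C6. C6 is joined to C9, and C9 is one of the two carbons of a three-membered ring whose oxygen is O3. The other ring carbon is a methylene group that stays bonded to O3 throughout.

Now the product, `N[C:2](=O)[O:3]C[CH:9]=[CH2:6]`. O3 has ended up on C2, so C2-O3 forms. The carbonyl carbon has let go of its methylene neighbour, so C2-C6 breaks. The three-membered ring is gone, so C9-O3 breaks. And C6-C9 rises to a double bond, which leaves C6 as the terminal methylene end of an allyl group. Drawn as a loop, the reacting atoms C2, C6, C9 and O3 make a ring of four atoms at the transition state.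

What would one say from the drawing alone? The forecaster reasoned that the lone pair on O3 and the carbonyl carbon C2 should be the pair that moves first. It thought that C2-C6 would give way only once the new bond to oxygen had built up real character. The forecaster pictured an addition phase and then a fragmentation phase, so it expected a path in two stages over one saddle. The forecaster judged that the saddle would sit midway between the two ends. The forecaster argued that a four-centre shift is an awkward arrangement, so the barrier should be large.

Before we walk along the path we fix our conventions: what follows is electronic energy at B3LYP-D3(BJ)/def2-SVP in the gas phase wherever nothing else is named, with each barrier counted from the minimum at the reactant end of the path, and charges are IAO charges and bond orders are Wiberg bond orders in the IAO basis.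

We go straight to the top of the climb and look at all three changing bonds around the four-membered loop: at 51% of the stretch of the path in which the bonds change the electronic energy at B3LYP-D3(BJ)/def2-SVP in the gas phase is 59.8 kcal/mol above the minimum at the reactant end of the path, with C2-O3 at 1.87 Å (bond order 0.40), C2-C6 at 1.92 Å (0.49), C9-O3 at 1.95 Å (0.37). Where does the saddle itself lie? The transition state lies at 52% of the stretch of the path in which the bonds change. On its position: the blind forecast that the transition state would be central holds: judged by how far the bond changes have come, the transition state is central.

Next we ask about the sequence of the oxygen-to-carbonyl bond and the bond from the carbonyl carbon to its methylene. The forecast that C2-O3 would change before C2-C6 along the path has the numbers leaning against it: the bond orders near the saddle put C2-C6 slightly ahead, though not by enough on every measure for a firm call. One thing the bond orders at the saddle do tell us is that at the transition state, C9-O3 is further along than C2-O3.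

What does the molecule look like near the product end, once the carbamoyl group has crossed over to oxygen? There, at 97% of the stretch of the path in which the bonds change the electronic energy at B3LYP-D3(BJ)/def2-SVP in the gas phase is 17.0 kcal/mol above the minimum at the reactant end of the path, with C2-O3 at 1.48 Å (bond order 0.89), C2-C6 at 2.40 Å (0.04), C9-O3 at 2.16 Å (0.04). As for the profile between these two points, the blind forecast that the path would run in two stages does not hold: the path has a single stage.

That leaves the height. For the path we have just followed the calculation gives a barrier in electronic energy above the minimum at the reactant end of the path at B3LYP-D3(BJ)/def2-SVP in the gas phase that comes to 59.8 kcal/mol. On the same geometries, the second functional yields a barrier in electronic energy above the minimum at the reactant end of the path at ωB97M-V/def2-TZVP//B3LYP-D3(BJ)/def2-SVP in the gas phase that comes to 63.7 kcal/mol. Set against the first of these values, the blind forecast of 48.0 kcal/mol for the barrier in electronic energy above the minimum at the reactant end of the path at B3LYP-D3(BJ)/def2-SVP in the gas phase came out 11.8 kcal/mol too low.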